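Bonds to make in `CC(=O)[N-:3]/[N+:7](C)=[N:5]/C.c1csc([C:2]#[CH:4])c1>>CC(=O)[N:3]1[N:7](C)[N:5](C)[CH:4]=[C:2]1c1cccs1`: N5-C4 and N3-C2. The step drawn here, read from left to right, is a 1,3-dipolar cycloaddition of an azimine to an alkyne.

The azimine is an open chain of three nitrogens, N3, N7 and N5. N3 is one terminus: it carries the formal negative charge and an acetyl group, with the carbonyl carbon bonded straight to it. N7 is the middle nitrogen, with the formal positive charge and a methyl group. N5 is the other terminus, formally uncharged, with a methyl group of its own and a double bond to N7. The alkyne partner is a thiophene with an ethynyl group on the ring carbon next to sulfur. C2 is the internal alkyne carbon and is the one attached to that thiophene ring. C4 is the terminal alkyne carbon and has a hydrogen on it. Nothing is drawn as breaking. N5-N7 drops to a single bond, and C4-C2, a triple bond in the alkyne, is a double bond in the product. The new ring in the product has five members, three nitrogens and two carbons, and the drawing of the product has no formal charge on any atom.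

Every barrier here is an electronic energy at B3LYP-D3(BJ)/def2-SVP; the structures are the gas-phase ones throughout, and a solvent model is laid on them in single-point calculations; each barrier stands above the separated molecules. The barrier of this step is 5.9 kcal/mol in the gas phase, 9.4 kcal/mol in a conductor-like polarizable continuum model of acetonitrile, a shift of +3.5 kcal/mol with the change of medium. With 406 steps of this class counted, eight of ten shifts lie from +1.4 kcal/mol to +5.9 kcal/mol, around a median of +3.6 kcal/mol; this step, itself counted, lies within that span. Should a further step of the class come up, the barrier in the conductor-like model of acetonitrile is estimated as the one in the gas phase plus 3.6 kcal/mol; the margin that goes with the estimate is 2.3 kcal/mol, the span's greatest distance from the median; the margin takes up the spread of the shift: how near a continuum model comes to a real solvent is another matter; with 2.3 kcal/mol of margin on 3.6 kcal/mol, eight cases of ten share the sign of the shift, while its size runs from +1.4 kcal/mol to +5.9 kcal/mol. With this step's own numbers the rule reads 5.9 kcal/mol plus 3.6 kcal/mol, or 9.5 kcal/mol; the calculation in the conductor-like model of acetonitrile gives 9.4 kcal/mol, and that leaves 0.1 kcal/mol, inside the margin; with nothing added the gap would be 3.5 kcal/mol. With the geometries unchanged, a better level, ωB97M-V/def2-TZVP, gives this step a gas-phase barrier of 14.8 kcal/mol.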